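Here is the reaction as drawn, and I want you to read it slowly: `F[C@@H:5]1[CH2:6][C:9](c2ccccc2)=[N:7]1>>F/[CH:5]=[N:7]/[C:9](c1ccccc1)=[CH2:6]`. What do the reacting atoms carry? Start at C5. It bears one fluorine atom and one hydrogen atom, and its two remaining bonds go to C6 and N7. Now C6: this is a methylene carbon, with two hydrogen atoms and no other group. What about C9? It bears the phenyl group, and its other neighbours are C6 and N7. And N7 bears nothing at all beyond its bonds to C5 and C9.

So what is the molecule on the left? You have `F[C@@H:5]1[CH2:6][C:9](c2ccccc2)=[N:7]1`, a four-membered ring made of C5, C6, C9 and N7. Its one double bond in that ring lies between C9 and N7, and the phenyl ring hangs on C9 as a substituent. And the molecule on the right? You have `[CH2:6]=[C:9](/[N:7]=[CH:5]/F)c1ccccc1`, an open chain that runs C5, N7, C9, C6. There is a double bond at each end of that chain, with a single bond between N7 and C9. The fluorine atom is still on C5, and the phenyl group is still on C9.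

As drawn, from left to right, this step is a four-electron ring opening of a 1-azetine.

Now compare the two drawings, bond by bond. Which bond goes? C6-C5 breaks, and that is the one bond lost from the skeleton. Does any new connection between atoms appear? None does: the other three changes are changes of order between atoms that were already bonded. C6-C9 rises to a double bond. N7-C5 rises to a double bond. C9-N7 drops to a single bond. All four belong to the same step.

Look once more at the ends of the breaking bond, because you should be able to place every group from memory. At one end, C5 holds the fluorine atom. At the other end, C6 holds only its two hydrogen atoms. The phenyl group stands on C9, one bond away from C6, and N7 stands between C9 and C5 on the side of the ring that stays connected.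

Energies are electronic, at B3LYP-D3(BJ)/def2-SVP in the gas phase, counted from the minimum at the reactant end of the path; how far a bond has come means the share made of its change in Wiberg bond order between the path's two ends.

The step has a barrier of 27.6 kcal/mol and a reaction energy of -6.6 kcal/mol.

At the saddle point C6-C5 measures 2.08 Å (bond order 0.53).

48%: so far the breaking bond has come at the saddle point; over 284 steps of the class, computed alike, the median is 46%, and the middle eight tenths run from 44% to 50%: this step lies inside that span.

Up to a reaction energy of -6.2 kcal/mol, their median, these steps make up the more downhill half, with saddle points at a median of 45%; the other half at 47%: in this class the bonds have come less far at the saddle points of the more downhill steps; this step is of the more downhill half.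

Three classes computed alike, in the order of their median reaction energies, each with that median and with the median of how far the bonds have come at its saddle points: 233 steps of the kind a 1,3-dipolar cycloaddition of a diazo compound to an alkyne: -44.0 kcal/mol, 27%; 142 steps of the kind a loss of carbon dioxide from a beta-lactone ([2+2] cycloreversion to an alkene): -14.7 kcal/mol, 59%; this step's own class, 284 steps: -6.2 kcal/mol, 46%.

A next step of this step's class has 4 points to allow for around the class's median: eight of ten or more of its steps keep within that; less far the more downhill that next step is.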